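The methoxy member: `CO[C-:9]([CH:5]=[CH2:7])[N+:4]#[C:8]C>>CO[C:9]1=[CH:5][CH2:7][C:8](C)=[N:4]1`. The 2-furyl member: `C[C:8]#[N+:4][C-:9](c1ccco1)[CH:5]=[CH2:7]>>C[C:8]1=[N:4][C:9](c2ccco2)=[CH:5][CH2:7]1`. As drawn, from left to right, either reaction is a 1,5-electrocyclisation of a C-vinyl nitrile ylide.

Both reactions share one reacting skeleton: a chain of five atoms, C7, C5, C9, N4 and C8, in which C7 and C5 form the vinyl group, C9 carries the formal negative charge, N4 carries the formal positive charge, and N4 is triple-bonded to C8, which bears a methyl group. In each reaction the two ends of the chain join: C8-C7 forms, and no bond breaks. C9-C5 rises to a double bond, and C5-C7 drops to a single bond. The carbon-nitrogen triple bond of the reactant is drawn as a double bond in the product, and both formal charges are gone. The one group that differs sits on C9: the methoxy member has a methoxy group bound through its oxygen, the 2-furyl member a furan ring bound through the ring carbon next to the ring oxygen. C9 is the middle atom of the chain, two bonds from C7 and two from C8: the changed group stands on an atom that forms no new bond, next to neither end of C8-C7. Each product is a neutral five-membered ring of four carbons and one nitrogen, with two double bonds and one methylene group.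

Every barrier below is computed at B3LYP-D3(BJ)/def2-SVP in the gas phase; the geometries come from B3LYP-D3(BJ)/def2-SVP for both kinds of energy, the harmonic frequencies from the same level; a barrier means, for both members, the height above the reactant at its lowest located minimum; at 1.0 kcal/mol or less a gap counts as too close to call; the free energies are for 298.15 K, each molecule taken as an ideal gas at 1 atm. The methoxy member's barrier stands at 10.1 kcal/mol and the 2-furyl member's at 11.6 kcal/mol in electronic energy: the methoxy member has the lower barrier, by 1.5 kcal/mol. In free energy one finds a barrier of 11.1 kcal/mol for the methoxy member and of 12.0 kcal/mol for the 2-furyl member: 0.9 kcal/mol apart, and so too close to call. With the change of the kind of energy the methoxy member's barrier moves by +1.0 kcal/mol and the 2-furyl member's by +0.4 kcal/mol; the 2-furyl member's barrier less the methoxy member's makes a gap of +1.5 kcal/mol before the change and of +0.9 kcal/mol after, a move of 0.6 kcal/mol. With 121 pairs of 108 reactions of this class counted, barriers move by 0.8 kcal/mol in the median, gaps by 0.4 kcal/mol, each taken without its sign; in eight of ten pairs the gap moves by 1.1 kcal/mol at most; of the 58 pairs whose gap is called in electronic energy, the order in free energy is the same in 43, the reverse in 1 and too close to call in 14; the class's count takes in this pair too. Should a further pair of this class come up, what the gap is in electronic energy serves as the estimate in free energy, and eight of ten stay within 1.1 kcal/mol of that; against a gap's 0.4 kcal/mol, a barrier's own median move is 0.8 kcal/mol: twice as much or more; none of these numbers says how accurate the harmonic treatment is. This pair's gap moves by 0.6 kcal/mol, within the allowance of 1.1 kcal/mol; and the order that is called in electronic energy cannot be called in free energy.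

How often such an estimate holds was counted on some computed cases of the class; for further cases it may hold less often.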